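We begin at the reactant end of the path, with the two reactants drawn side by side on the board. On the left stands the azide `Clc1ccccc1[N:2]=[N+:1]=[N-:4]`, and next to it the alkene `CO/[CH:5]=[CH:3]/C`. The whole step, with every reacting atom labelled, is `Clc1ccccc1[N:2]=[N+:1]=[N-:4].CO/[CH:5]=[CH:3]/C>>CO[C@@H:5]1[N:2](c2ccccc2Cl)[N:1]=[N:4][C@H:3]1C`.

Let us read the azide chain atom by atom. N2 carries the benzene ring, N1 is the middle nitrogen, and N4 is the terminal nitrogen. The chlorine stands on the ring carbon next to the one bonded to N2. In the alkene, C5 carries the methoxy group, C3 carries the methyl group, and C5 and C3 share the double bond.

Now we compare the two sides of the arrow. Two bonds form, N2-C5 and N4-C3. The drawn product holds a five-membered ring of C5, N2, N1, N4 and C3. C5-C3 drops to a single bond, and N2-N1 drops to a single bond as well. In the drawn product, N1 and N4 share a double bond, and N2 still carries the benzene ring. C5 is bonded to N2 and C3 to N4, so the carbon with the methoxy group stands next to the nitrogen with the benzene ring. What the drawing leaves open is the height of the climb and the order of events.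

As drawn, from left to right, this step is a 1,3-dipolar cycloaddition of an azide to an alkene.

Two conventions go on the board. Energies are given in electronic energy at B3LYP-D3(BJ)/def2-SVP in the gas phase and a barrier is counted from the complex of the two partners, unless something else is named. Bond orders are Wiberg bond orders in the IAO basis.

Let us keep our eyes on N2-C5 and N4-C3, the two bonds that the drawing says must form. 26% into the stretch of the path in which the bonds change, the electronic energy at B3LYP-D3(BJ)/def2-SVP in the gas phase stands at 18.9 kcal/mol above the complex of the two partners; N2-C5 is 2.36 Å long (bond order 0.15), N4-C3 is 2.25 Å long (0.23).

Where does the transition state lie? The transition state lies at 40% of the stretch of the path in which the bonds change. The climb to that point comes out as a 20.4 kcal/mol barrier above the complex of the two partners, in electronic energy at B3LYP-D3(BJ)/def2-SVP in the gas phase. Beside it we write a 24.1 kcal/mol barrier above the complex of the two partners, in electronic energy at ωB97M-V/def2-TZVP//B3LYP-D3(BJ)/def2-SVP in the gas phase.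

Which of the two new bonds has come further there? At the transition state, N2-C5 is less advanced than N4-C3. And is this transition state early or late? Early or late is judged here by the bond orders: on average the two forming bonds have come 34% of their way at the transition state (early under 40%, late over 60%), which makes it early; the place on the way, in per cent of the stretch, is a second measure.

Now we turn to N2-C5 and N4-C3 again, on the other side of the saddle point. 51% into the stretch of the path in which the bonds change, the electronic energy at B3LYP-D3(BJ)/def2-SVP in the gas phase stands at 19.0 kcal/mol above the complex of the two partners; N2-C5 is 2.15 Å long (bond order 0.36), N4-C3 is 1.89 Å long (0.59). The path goes on beyond the point at 51% of that stretch: the energy there is still 38.5 kcal/mol above the minimum at the product end of the path. The calculation gives a -19.5 kcal/mol reaction energy between the minima at the two ends of the path, in electronic energy at B3LYP-D3(BJ)/def2-SVP in the gas phase.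

Do N2-C5 and N4-C3 change together or one after the other? Along the path N4-C3 changes before N2-C5. The path runs in one stage. On the same geometries the more reliable ωB97M-V/def2-TZVP gives this step a reaction energy of -27.3 kcal/mol.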